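`NC(=O)[C@@H]1C[C@@H:8]2[CH:4]=[CH:6][C@H:2]1[N:3]=[N:9]2`

Notes to self, reading the drawing before anything else. C2 is a bridgehead carbon, and the ring carbon beside it carries the carboxamide group. C8 is the other bridgehead, with a methylene beside it. So the two bridgeheads are not alike, though the amide group stands on neither of them. The carbon ring has six members. C2 and C8 are linked across it by the nitrogen pair N3 and N9, and the other short bridge is the double bond between C6 and C4.

The step as drawn: `NC(=O)[C@@H]1C[C@@H:8]2[CH:4]=[CH:6][C@H:2]1[N:3]=[N:9]2>>NC(=O)[C@@H]1C[CH:8]=[CH:4][CH:6]=[CH:2]1.[N:9]#[N:3]`.

As drawn, from left to right, this step is a retro-Diels-Alder loss of dinitrogen from the bridged adduct of an azine and an alkene or allene.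

C8-N9 breaks and N3-C2 breaks. N9-N3 ends as the triple bond of dinitrogen. C8-C4 rises to a double bond, C2-C6 rises to a double bond, and C6-C4 drops to a single bond.

What should one expect from the structures alone? The forecaster pictured a single concerted stage through one transition state. A diradical intermediate should play no part, and both carbon-nitrogen bonds should break in the same event. With no conjugation from the carboxamide group to either bridgehead, the two carbon-nitrogen bonds should lengthen together. The forecaster reasoned that losing so stable a small molecule should make the step strongly exergonic, and that the transition state should therefore lie early. The forecaster also guessed a value for the barrier in electronic energy.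

Now the path. From here on, what follows is electronic energy at B3LYP-D3(BJ)/def2-SVP in the gas phase, with each barrier counted from the minimum at the reactant end of the path, wherever nothing else is named. Charges are IAO charges and bond orders are Wiberg bond orders in the IAO basis.

Where does the transition state lie? The transition state is reached at 25% of the stretch of the path in which the bonds change. The blind forecast that the transition state would be early holds: judged by how far the bond changes have come at the transition state, 36% on average (under 40% early, over 60% late), the transition state is early; the per cent of the stretch says where it lies on the way, which is another measure.

The bonds to read there are C8-N9 and N3-C2: once 25% of the stretch of the path in which the bonds change lies behind, the electronic energy at B3LYP-D3(BJ)/def2-SVP in the gas phase has come to 6.6 kcal/mol above the minimum at the reactant end of the path; C8-N9 measures 1.81 Å (bond order 0.60), N3-C2 measures 1.83 Å (0.59).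

How high is the climb? With the second functional it comes out as a 10.2 kcal/mol barrier above the minimum at the reactant end of the path, in electronic energy at ωB97M-V/def2-TZVP//B3LYP-D3(BJ)/def2-SVP in the gas phase. The calculation gives a 6.6 kcal/mol barrier above the minimum at the reactant end of the path, in electronic energy at B3LYP-D3(BJ)/def2-SVP in the gas phase. The blind forecast of 20.0 kcal/mol for the barrier in electronic energy above the minimum at the reactant end of the path at B3LYP-D3(BJ)/def2-SVP in the gas phase proved 13.4 kcal/mol too high.

Do the two carbon-nitrogen bonds change together or one after the other? The blind forecast that the two bonds would change together along the path holds: along the path N3-C2 and C8-N9 change together. And how far has each come at the saddle point? At the transition state, N3-C2 and C8-N9 are about equally far along.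

As for the profile as a whole, the blind forecast that the path would run in one stage holds: the path runs in one stage.

A second look at C8-N9 and N3-C2: once 74% of the stretch of the path in which the bonds change lies behind, the electronic energy at B3LYP-D3(BJ)/def2-SVP in the gas phase has come to 15.8 kcal/mol below the minimum at the reactant end of the path; C8-N9 measures 2.31 Å (bond order 0.11), N3-C2 measures 2.30 Å (0.11).

From the point at 74% of that stretch the energy has 20.6 kcal/mol yet to fall to the minimum at the product end of the path. The step as a whole has a reaction energy of -36.4 kcal/mol between the minima at the two ends of the path, in electronic energy at B3LYP-D3(BJ)/def2-SVP in the gas phase.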